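Bonds to break in `C[n:8]1[n:9][c:6](C2OCCO2)[o:4][c:5]1=O>>C[N-:8][N+:9]#[C:6]C1OCCO1.O=[C:5]=[O:4]`: C6-O4 and N8-C5, with no bond forming between atoms that start apart.

The step drawn here, read from left to right, is a loss of carbon dioxide from a 1,3,4-oxadiazol-2(3H)-one to a nitrile imine.

The reactant is one neutral molecule built around a five-membered heterocycle. Going round that ring: N8, N9, C6, O4, C5, and back to N8. So the ring holds two adjacent nitrogens, one oxygen and two carbons. C5 is the carbonyl carbon: it carries an exocyclic oxygen by a double bond and stands between O4 and N8. N8 carries the methyl group and no hydrogen. N9 carries no substituent and is joined to C6 by a double bond in the drawn form. C6 carries the one other substituent, a dioxolane ring, a five-membered cyclic acetal attached through its carbon that bears two ring oxygens and one hydrogen. A two-carbon bridge links those two oxygens, and no bond of the dioxolane ring is among the bonds that change.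

Cutting C6-O4 and N8-C5 opens the heterocycle at two places and divides it into two fragments: C5, O4 and the carbonyl oxygen in one; N8, N9 and C6 in the other. C5-O4 rises to a double bond. C6-N9 rises to a triple bond. The nitrile imine is an open chain: C6 bears the dioxolane ring and the triple bond to N9, N9 bears a formal positive charge, and N8 bears a formal negative charge and the methyl group. Carbon dioxide is the other product, with C5 double-bonded to O4 and to the former carbonyl oxygen.

Counted from the reactant at its lowest located minimum; in this class one molecule passes through the saddle point; all at B3LYP-D3(BJ)/def2-SVP, geometries and harmonic frequencies too, as an ideal gas at 298.15 K and 1 atm. From electronic to Gibbs free energy a barrier adds three changes: zero-point energy, thermal enthalpy, and entropy times minus the temperature. The barrier goes from 54.5 kcal/mol in electronic energy to 50.7 kcal/mol in free energy: by -3.8 kcal/mol. The entropy term alone comes to -1.3 kcal/mol: a single molecule keeps its translation and nearly all its rotation on the way to the saddle point. Four in five of 83 counted reactions of the class show a correction from -5.7 kcal/mol to -4.2 kcal/mol, median -5.0 kcal/mol; here it lies over that range. For a further reaction of the class: its electronic barrier less 5.0 kcal/mol, margin 0.8 kcal/mol: enough in at least four of five counted reactions. What the median correction gives here, 49.5 kcal/mol, misses the computed 50.7 kcal/mol by 1.2 kcal/mol: outside the margin.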